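`[CuH:1]<-1(<-[C:2]2N(c3c(C)cc(cc3C)C)CCN2c2c(cc(cc2C)C)C)<-[CH:3](=[CH2:5]1)Cn1c(=O)n2cnc(c2cn1)C`

The organic partner is a terminal alkene, C3-C5, held side-on on Cu1; C3 carries a methylene group joined to a ring nitrogen of a fused imidazotriazinone. That fused system has a carbonyl group in its six-membered ring and a methyl group on its five-membered imidazole ring. The step is drawn here: `[CuH:1]<-1(<-[C:2]2N(c3c(C)cc(cc3C)C)CCN2c2c(cc(cc2C)C)C)<-[CH:3](=[CH2:5]1)Cn1c(=O)n2cnc(c2cn1)C>>[Cu:1]([C@H:3](Cn1c(n2c(c(C)nc2)cn1)=O)[CH3:5])<-[C:2]1N(CCN1c1c(cc(cc1C)C)C)c1c(cc(C)cc1C)C`. The drawing shows an insertion of an alkene into a copper-hydrogen bond that leaves copper on the inner carbon. Beside the alkene, Cu1 holds the hydride H1 and C2. The ligands of Cu1 at the start include a dimesityl imidazolidinylidene carbene. As the drawing has it, C5-H1 forms, and Cu1-H1 and Cu1-C5 break. After the step, Cu1 holds C3 as a secondary alkyl carbon, and C5 ends as a methyl group carrying the former H1. Does the account cover both orientations of the alkene? The direction of addition was set by the drawing and not found by the calculation, and the direction with Cu1 on C5 is not told here. Does the hydride go straight to the alkene? Whether the hydride would take another group of the molecule first was not examined. Which spin state applies? All three points were computed with paired spins, as a singlet. Behind geometries and energies stands OrbMol v2, a neural network potential; OrbMol v2 aims to copy ωB97M-V/def2-TZVPD, and a small network taught at this level on like steps corrected geometries and energies alike. How far has H1 moved from Cu1 towards C5 in the transition state? Cu1-H1 is 1.57 Å before the step and 1.60 Å in the transition state. C5-H1 goes from 1.59 Å in the transition structure to 1.09 Å after the step. What becomes of the contact between Cu1 and C5? Cu1-C5 is 2.04 Å before the step, 2.02 Å at the transition state and 3.00 Å after the step. What happens to the alkene bond? C3-C5 runs from 1.38 Å before the step to 1.45 Å in the transition state and to 1.53 Å after the step. What holds on the metal in the final form? After the step Cu1-C3 is 1.95 Å, and at the saddle point Cu1-C2 is 1.90 Å, after the step 1.93 Å. How does the energy run across the three points? Counting starts at the starting form, in gas-phase electronic energy. The forward path takes a climb of 14.8 kcal/mol to the saddle point. One initial conformer stands behind the barrier. The second minimum sits 18.3 kcal/mol below the first, and the profile gives 33.1 kcal/mol for the reverse step. Zero-point energy is not part of the electronic energies, while a hydrogen moves in this step.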